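Question: which bonds change in the reaction `C=C[C:6]#[N+:5][O-:4].CC[C:8]#[C:3]C(=O)OC>>C=C[c:6]1[n:5][o:4][c:3](C(=O)OC)[c:8]1CC`, and how far does its barrier depend on the kind of calculation behind it?

Answer: in the nitrile oxide `C=C[C:6]#[N+:5][O-:4]` a vinyl group sits on C6, and C6 is triply bonded to N5. N5 carries a formal positive charge, and the terminal O4 carries a formal negative charge. In the alkyne `CC[C:8]#[C:3]C(=O)OC` the two carbons of the triple bond carry different groups: C8 bears an ethyl group, and C3 bears a methyl ester group, attached through its carbonyl carbon. Neither alkyne carbon bears a hydrogen.

The step drawn here, read from left to right, is a 1,3-dipolar cycloaddition of a nitrile oxide to an alkyne.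

Two bonds form, and each joins an end of one molecule to an end of the other. C6-C8 forms between the carbon with the vinyl group and the carbon with the ethyl group. O4-C3 forms between the oxygen and the carbon with the ester group. The drawn reaction has this one pairing of ends. No bond is drawn as breaking. The triple bond C6-N5 drops to a double bond, and the triple bond C8-C3 drops to a double bond. N5 and O4 stay bonded to each other, and the two formal charges are absent from the product as drawn. At the saddle point the reacting atoms form a ring of five atoms.

New in the product `C=C[c:6]1[n:5][o:4][c:3](C(=O)OC)[c:8]1CC` is a five-membered isoxazole ring, closed by the two new bonds. In that ring C6 bears the vinyl group, C8 the ethyl group and C3 the ester group, while O4 stands between N5 and C3.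

Geometries from B3LYP-D3(BJ)/def2-SVP; on them electronic energies in the gas phase, barriers from the separated molecules. At M06-2X/def2-TZVP this step's barrier is 19.7 kcal/mol, at ωB97M-V/def2-TZVP 16.4 kcal/mol: a move by -3.3 kcal/mol. That move has a median of -2.9 kcal/mol in its class (111 steps computed alike) and runs from -3.8 kcal/mol to -1.5 kcal/mol in eight of ten: this step lies inside that span. In eight of ten or more of these steps the class's median, added to the barrier at M06-2X/def2-TZVP, gave the barrier at ωB97M-V/def2-TZVP to within 1.4 kcal/mol: on a next step of the class computed alike allow for that much. For this step too the sum came within the allowance: 16.8 kcal/mol, 0.4 kcal/mol from its barrier at ωB97M-V/def2-TZVP; taken as it is, the barrier at M06-2X/def2-TZVP misses that at ωB97M-V/def2-TZVP by 3.3 kcal/mol; this step is one of the 111 steps counted.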